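On seeing `C/[CH:1]=[CH:2]/[CH:8]=[CH:6]/c1ccccc1.FC(F)[CH:5]=[O:7]>>C[C@@H:1]1[CH:2]=[CH:8][C@H:6](c2ccccc2)[C@H:5](C(F)F)[O:7]1`, the forecaster reasoned that the difluoromethyl group would pull density off the carbonyl carbon C5. The step drawn here, read from left to right, is a hetero-Diels-Alder reaction of a diene with a heterodienophile. Partner A is `C/[CH:1]=[CH:2]/[CH:8]=[CH:6]/c1ccccc1`, which bears C1, C2, C6 and C8, and partner B is `[O:7]=[CH:5]C(F)F`, which bears C5 and O7.

Reading the drawing for my notes: C1 carries the methyl group, C6 carries the phenyl group, and C5 carries the difluoromethyl group and a double bond to O7. In the product C6 is joined to C5 and C1 is joined to O7, so a ring closes, and that ring has six atoms: C1, C2, C8, C6, C5 and O7. Two bonds form, C6-C5 and C1-O7. C5-O7 drops to a single bond, C2-C1 and C6-C8 drop to single bonds, and C8-C2 rises to a double bond. The methyl group stays on C1, the phenyl group stays on C6 and the difluoromethyl group stays on C5, which gives three substituted ring carbons.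

Back to the forecast. The forecaster expected the phenyl and methyl groups to push density toward the diene termini. The forecaster reasoned that C5 would be a strong acceptor. It reasoned that the strongest contact would therefore lie between C6 and C5. The C6-C5 distance should be short at the transition state, and the C1-O7 distance should stay long. The forecaster judged that the transition state would be early, because the carbon-carbon bond should be far along while the carbon-oxygen bond should have barely started. An uncatalysed thermal addition to an aldehyde should be slow. The forecaster expected a large entropic penalty as well for bringing two molecules together. The barrier in free energy should carry both the electronic cost and that penalty.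

Now the calculation. Its transition state is endo, and the reacting atoms form a ring of six atoms. The path runs in one stage, and the saddle point carries a single imaginary frequency of 475i cm-1.

What do the two forming distances look like? On the carbon-carbon side the calculation has a C6-C5 distance of 1.55 Å at the product end of the path and a C6-C5 distance of 2.06 Å at the transition state. The forecast of 2.10 Å for C6-C5 proved 0.04 Å too long, which counts as a hit. On the carbon-oxygen side the optimised structures show a C1-O7 distance of 1.43 Å at the product end of the path and a C1-O7 distance of 2.01 Å at the transition state. The forecast of 2.65 Å for C1-O7 proved 0.64 Å too long.

How far have the bonds come? Bond orders are Wiberg bond orders in the IAO basis and charges are IAO charges, at B3LYP-D3(BJ)/def2-SVP. The bond order of C1-O7 at the transition state, 0.35, is smaller than that of C6-C5, 0.46. Inside partner A the optimised structure has a C8-C2 bond order of 1.47 at the transition state, a C6-C8 bond order of 1.33 and a C2-C1 bond order of 1.40. The carbonyl unit of partner B shows a C5-O7 bond order of 1.42. C6-C5 has covered 47% of the way to its product bond order, and C1-O7 has covered 37% of the way to its product bond order. On average the two forming bonds stand at 42% of their change in bond order, with a synchronicity of 0.88 at the transition state. The blind forecast that the transition state would be early does not hold: the saddle point is central.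

Next, charge. Partner A has given up 0.28 e of charge at the transition state, and partner B has taken up 0.28 e of charge at the transition state. Atom by atom, partner B has C5 with a charge of 0.24 e at the reactant end of the path and C5 with a charge of 0.12 e at the transition state. For its oxygen the pair is O7 with a charge of -0.35 e at the reactant end of the path and O7 with a charge of -0.46 e at the transition state. On partner A the methyl end has C1 with a charge of -0.09 e at the reactant end of the path and C1 with a charge of 0.04 e at the transition state. The phenyl end has C6 with a charge of -0.14 e at the reactant end of the path and C6 with a charge of -0.14 e at the transition state.

Energy comes last. The level is ωB97M-V/def2-TZVP//B3LYP-D3(BJ)/def2-SVP in the gas phase, the energies are given in free energy (harmonic, 1 atm) and a barrier is counted from the separated molecules, unless something else is named. What does it cost to bring each partner into shape? The electronic distortion energy of partner A at B3LYP-D3(BJ)/def2-SVP in the gas phase, 26.0 kcal/mol, is larger than that of partner B, 16.7 kcal/mol. Against that distortion stands an electronic interaction energy of -30.8 kcal/mol between the two distorted partners at the transition state at B3LYP-D3(BJ)/def2-SVP in the gas phase. Across the whole step the calculation arrives at a reaction energy of -12.6 kcal/mol between the separate, relaxed molecules of the two sides, in free energy (harmonic, 1 atm) at ωB97M-V/def2-TZVP//B3LYP-D3(BJ)/def2-SVP in the gas phase. As a climb in electronic energy, the step shows an 11.8 kcal/mol barrier above the separated molecules, in electronic energy at B3LYP-D3(BJ)/def2-SVP in the gas phase. In free energy the climb comes out as a 34.2 kcal/mol barrier above the separated molecules, in free energy (harmonic, 1 atm) at ωB97M-V/def2-TZVP//B3LYP-D3(BJ)/def2-SVP in the gas phase. The blind forecast of 28.5 kcal/mol for the barrier in free energy (harmonic, 1 atm) above the separated molecules at ωB97M-V/def2-TZVP//B3LYP-D3(BJ)/def2-SVP in the gas phase proved 5.7 kcal/mol too low.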